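I start with the ring `O=c1o[cH:9][cH:5][cH:1][c:4]1Cl`. The chlorine sits on C4. C4 is bonded to the carbonyl carbon. C9 is bonded to the ring oxygen. C1 and C5 stand between C4 and C9, each with one hydrogen. The partner is `[CH:2]#[CH:7]`, with one hydrogen on C2 and one on C7. Now the whole step: `O=c1o[cH:9][cH:5][cH:1][c:4]1Cl.[CH:2]#[CH:7]>>O=C1O[C@@H:9]2[CH:5]=[CH:1][C@@:4]1(Cl)[CH:2]=[CH:7]2`. The step drawn here, read from left to right, is a Diels-Alder reaction of a 2-pyrone with an alkyne.

I read the bonds off the drawing. Two bonds form: C4-C2 and C9-C7. C1-C5 rises to a double bond. C4-C1 drops to a single bond. C5-C9 drops to a single bond. C2-C7, triple in the partner, is drawn double in the product. The carbonyl carbon and the ring oxygen stay, and they link C4 to C9 in the product.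

That settles the bonds. The number is still open. How high is the barrier? From which starting point do I count it? What becomes of it when the level of theory changes and the geometries stay? And what becomes of it when a medium surrounds the molecules?

Now I need an energy, so I fix the terms: barriers are counted from the separated molecules; unless something else is named they are given in electronic energy, in the gas phase, at ωB97M-V/def2-TZVP//B3LYP-D3(BJ)/def2-SVP. The saddle point carries a barrier of 21.9 kcal/mol in electronic energy above the separated molecules at ωB97M-V/def2-TZVP//B3LYP-D3(BJ)/def2-SVP in the gas phase.

That is one zero. The two partners can also form a complex, and that minimum gives me a second zero. From there, the calculation has a barrier of 25.5 kcal/mol in electronic energy above the complex of the two partners at ωB97M-V/def2-TZVP//B3LYP-D3(BJ)/def2-SVP in the gas phase. Now I want the gap between the two zeros at the level where the geometries were optimised. Counted from the complex of the two partners the barrier in electronic energy at B3LYP-D3(BJ)/def2-SVP in the gas phase is 5.7 kcal/mol higher than counted from the separated molecules. Keep basis-set superposition in mind: with a double-zeta basis, partners that sit close use each other's basis functions, so the complex and the saddle point both come out a few kcal/mol too low relative to the separated molecules.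

On to the level of theory. I keep the structures and change only how their energies are evaluated. With the saddle point and the minima on both sides kept as optimised at B3LYP-D3(BJ)/def2-SVP, the barrier in electronic energy above the separated molecules in the gas phase comes to 17.9 kcal/mol at B3LYP-D3(BJ)/def2-SVP, 24.4 kcal/mol at B3LYP/6-31G(d), 21.1 kcal/mol at B3LYP-D3(BJ)/def2-TZVP, 24.7 kcal/mol at ωB97X-D/def2-TZVP and 21.9 kcal/mol at ωB97M-V/def2-TZVP. I take each shift in turn and move on. Going from B3LYP-D3(BJ)/def2-SVP to B3LYP/6-31G(d)//B3LYP-D3(BJ)/def2-SVP, in electronic energy in the gas phase, raises the barrier, counted from the separated molecules, by 6.5 kcal/mol. Next, going from B3LYP-D3(BJ)/def2-SVP to B3LYP-D3(BJ)/def2-TZVP//B3LYP-D3(BJ)/def2-SVP, in electronic energy in the gas phase, raises the barrier, counted from the separated molecules, by 3.2 kcal/mol. Then, going from B3LYP-D3(BJ)/def2-SVP to ωB97X-D/def2-TZVP//B3LYP-D3(BJ)/def2-SVP, in electronic energy in the gas phase, raises the barrier, counted from the separated molecules, by 6.8 kcal/mol.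

Now the medium. I place the molecules in a continuum. Going from the gas phase to a conductor-like polarizable continuum model of acetonitrile at B3LYP-D3(BJ)/def2-SVP, in electronic energy, raises the barrier, counted from the separated molecules, by 1.3 kcal/mol, and going from the gas phase to the SMD (solvation model based on density) continuum model of acetonitrile at B3LYP-D3(BJ)/def2-SVP, in electronic energy, moves the barrier, counted from the separated molecules, by 0.4 kcal/mol, which counts as about the same. I turn to the second solvent. Going from the gas phase to a conductor-like polarizable continuum model of toluene at B3LYP-D3(BJ)/def2-SVP, in electronic energy, moves the barrier, counted from the separated molecules, by 0.7 kcal/mol, which counts as about the same, and going from the gas phase to the SMD (solvation model based on density) continuum model of toluene at B3LYP-D3(BJ)/def2-SVP, in electronic energy, moves the barrier, counted from the separated molecules, by 0.1 kcal/mol, which counts as about the same.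

That leaves where the step leads. The step has a -35.4 kcal/mol reaction energy in electronic energy between the minima at the two ends of the path at ωB97M-V/def2-TZVP//B3LYP-D3(BJ)/def2-SVP in the gas phase. The path closes with a -31.1 kcal/mol reaction energy in electronic energy between the minima at the two ends of the path at B3LYP-D3(BJ)/def2-SVP in the gas phase.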